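The forecaster thought first of the four-membered ring on the left of the arrow. The step in question is `O=[C:8]1[CH2:4][CH:3]=[C:5]1C(F)F>>O=[C:8]=[C:5](C(F)F)[CH:3]=[CH2:4]`. The ring holds the carbonyl carbon C8, the methylene carbon C4 and the alkene carbons C3 and C5, and C5 carries the difluoromethyl group. On the right of the arrow, C8 stands between the oxygen and C5, and C3 and C4 make up a vinyl group on C5, which keeps the difluoromethyl group. C8-C4 is the one bond that breaks. C8-C5 rises to a double bond, C3-C4 rises to a double bond, and C5-C3 drops to a single bond.

As drawn, from left to right, this step is an electrocyclic ring opening of a cyclobutenone to a vinylketene.

The forecaster judged that the ketene would gain only limited stabilization. It reasoned that the conjugation of the ring compound would be lost on the way. The forecaster thought the difluoromethyl group would be mildly electron withdrawing. It expected that group to neither strongly donate to nor strongly accept from the developing pi system. It reasoned that the group would have only a small effect on the barrier. It thought any slight raise would come from destabilized partial positive character at C5. The forecaster concluded that the barrier should lie in the range it associated with substituted cyclobutenone openings.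

The forecaster reasoned that the step would be roughly thermoneutral to mildly endothermic, so the transition state should be central. It expected C8-C4 to be stretched appreciably but short of full separation. The forecaster pictured a proportional stretch of an ordinary carbon-carbon single bond as the route to the length of C8-C4.

The calculation now speaks to each of these points. The level is ωB97M-V/def2-TZVP//B3LYP-D3(BJ)/def2-SVP in the gas phase and the energies are given in electronic energy with zero-point energy, unless something else is named; a barrier is counted from the minimum at the reactant end of the path. For the climb to the saddle point, the calculation gives a 26.5 kcal/mol barrier in electronic energy with zero-point energy above the minimum at the reactant end of the path at ωB97M-V/def2-TZVP//B3LYP-D3(BJ)/def2-SVP in the gas phase. The blind forecast of 31.0 kcal/mol for the barrier in electronic energy with zero-point energy above the minimum at the reactant end of the path at ωB97M-V/def2-TZVP//B3LYP-D3(BJ)/def2-SVP in the gas phase came out 4.5 kcal/mol too high. Next comes a reaction energy in electronic energy with zero-point energy between the minima at the two ends of the path at ωB97M-V/def2-TZVP//B3LYP-D3(BJ)/def2-SVP in the gas phase that comes to -2.7 kcal/mol. The path runs in one stage.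

The geometry comes next. The breaking bond appears with C8-C4 measuring 1.57 Å at the reactant end of the path and then with C8-C4 measuring 2.08 Å at the transition state. On the length of that bond, the forecast of 2.12 Å for C8-C4 came out 0.04 Å too long, which counts as a hit.

The electronic structure comes into view along the same path, and the bond orders are of Wiberg's kind, in the IAO basis and the charges are IAO charges, at B3LYP-D3(BJ)/def2-SVP. The carbonyl carbon C8 carries a charge of 0.38 e on C8 at the reactant end of the path and then a charge of 0.40 e on C8 at the transition state. The methylene carbon C4 carries a charge of -0.30 e on C4 at the reactant end of the path and then a charge of -0.36 e on C4 at the transition state. The breaking bond has a C8-C4 bond order of 0.46, and C8-C4 has covered 54% of the way to its product bond order. Around that bond stand a C8-C5 bond order of 1.29, a C3-C4 bond order of 1.36 and a C5-C3 bond order of 1.40. Concerning the look of the saddle point, the blind forecast that the transition state would be central holds: this is a central transition state.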